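Groups at the reacting atoms, as drawn in `C[C:2]1([N+:4]#[C-:6])CC1CO>>C[C:2]1([C:6]#[N:4])CC1CO`: C2 carries a methyl group and an isocyano group, and the nitrogen of that group, N4, holds the bond to C2. The steps of one class all share one pattern of changing bonds between the same elements; in this step a carbon-carbon bond forms and a carbon-nitrogen bond breaks; the members are steps that start from one molecule, taken from a public data set and computed anew. Membership goes by the changing bonds and by which of them share an atom, not by what else the molecule bears; the largest member has 10 non-hydrogen atoms. The starting molecule `[C-:6]#[N+:4][C:2]1(C)CC1CO` is built on a three-membered carbon ring. C2 is one corner of that ring and bears no hydrogen: its four neighbours are the methyl carbon, two ring carbons and N4. Next to C2 stand a ring methylene and a ring carbon that bears one hydrogen and a hydroxymethyl group. N4 carries the formal positive charge and is triple-bonded to C6, a terminal carbon with the formal negative charge and no other neighbour. The C2-N4 bond breaks and the C2-C6 bond forms. Both changing bonds end on C2, and the atoms at their other ends, N4 and C6, are bonded to each other. In the product `C[C:2]1([C:6]#[N:4])CC1CO`, C6 is the atom bound to C2 and N4 is the terminal nitrogen of a cyano group, both atoms formally neutral. The geometries come from B3LYP-D3(BJ)/def2-SVP; the barriers, electronic energies in the gas phase, count from the minimum at the reactant end of the path. 44.2 kcal/mol at B3LYP-D3(BJ)/def2-SVP, 39.3 kcal/mol at ωB97M-V/def2-TZVP: this step's barrier moves by -4.9 kcal/mol between the two. The 155 steps of its class computed alike show +0.3 kcal/mol in the median for that change, eight of ten between -5.1 kcal/mol and +6.3 kcal/mol: this step lies inside that span. The class's median move is small, +0.3 kcal/mol, so it is the allowance that counts; what carries over to a next step computed alike is the barrier at B3LYP-D3(BJ)/def2-SVP plus the class's median, with an allowance of 6.0 kcal/mol, as an estimate of the barrier at ωB97M-V/def2-TZVP: in the class itself that held for eight of ten or more of the steps. With nothing added this step's barriers at B3LYP-D3(BJ)/def2-SVP and at ωB97M-V/def2-TZVP lie 4.9 kcal/mol apart; the sum with the median, 44.5 kcal/mol, is 5.2 kcal/mol off, within the allowance; on this step the median added makes the miss larger, not smaller. This step is one of the 155 steps counted.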